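The groups at the reacting atoms can be read straight off the drawing: `COC[C@H:6](C)[OH:9].C1CC1[N:4]=[CH2:1]>>COC[C:6](C)=[O:9].C1CC1[NH:4][CH3:1]`. As drawn, from left to right, this step is an uncatalysed transfer of two hydrogens from an alcohol to an imine. The alcohol, `COC[C@H:6](C)[OH:9]`, carries its hydroxyl group on C6. C6 also bears one hydrogen, H6, a methyl group and a methoxymethyl group, whose ether oxygen stands two bonds away from the methylene carbon's neighbour C6 on the far side of that methylene. C6 is a stereocentre as drawn in the alcohol. The imine, `[CH2:1]=[N:4]C1CC1`, has a methylene end at C1, and its nitrogen, N4, bears a cyclopropyl group. H6 leaves C6 and passes to C1: H6-C6 breaks and H6-C1 forms. H9 leaves O9 and passes to N4: O9-H9 breaks and H9-N4 forms. C6-O9 rises to a double bond. That side of the drawing ends as the ketone `COC[C:6](C)=[O:9]`, which has no stereocentre. C1-N4 drops to a single bond. The other side ends as the amine `[CH3:1][NH:4]C1CC1`, in which C1 is a methyl group on N4 and the former H9 stands on N4. A solvent model enters by single points alone, on the geometries optimised in the gas phase; barriers are told in electronic energy, at B3LYP-D3(BJ)/def2-SVP; barriers are heights above the separated molecules. For this step a barrier of 20.5 kcal/mol in the gas phase stands beside one of 20.8 kcal/mol in a conductor-like polarizable continuum model of toluene; the shift with the change of medium is +0.3 kcal/mol. In the class as counted, 167 steps, the median shift of the barrier is +0.8 kcal/mol; eight of ten lie between +0.4 kcal/mol and +1.1 kcal/mol; this step belongs to those counted and lies below that span. If a further step of this class is in question, the barrier in the conductor-like model of toluene is estimated as the one in the gas phase plus 0.8 kcal/mol, plus or minus 0.4 kcal/mol (so far does the span reach from its median); no error of a continuum model is in that margin, only the spread of the shift. Taking this step as the case, 20.5 kcal/mol plus 0.8 kcal/mol is 21.3 kcal/mol; the barrier computed in the conductor-like model of toluene is 20.8 kcal/mol, and that leaves 0.5 kcal/mol, outside the margin; had nothing been added, only 0.3 kcal/mol would lie between the two: this step is served better without the rule. With the geometries unchanged, a better level, ωB97M-V/def2-TZVP, gives this step a gas-phase barrier of 31.5 kcal/mol.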